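Draw the cyanomethyl member, `CC[C:3](=[O:2])/[CH:7]=[C:1](/C)[O:6][C:4](=O)CC#N`, beside the 4-chlorophenyl member, `CC[C:3](=[O:2])/[CH:7]=[C:1](/C)[O:6][C:4](=O)c1ccc(Cl)cc1`, the way you would on the bench notebook page. Both have a ketone at C3, with O2 on it and an ethyl group beside it. Then come C7 and C1, and C1 carries a methyl group and O6. O6 holds the acyl carbon C4. In the step O2-C4 forms and O6-C4 breaks, and the acyl group moves from O6 to O2. Along the chain, C3-C7 rises to a double bond, C1-O6 rises to a double bond, O2-C3 drops to a single bond and C7-C1 drops to a single bond. C3 and C1 swap roles. Only one thing differs between the drawings: the group on C4. It is cyanomethyl in one member and 4-chlorophenyl in the other, and it stands directly on the atom that gains one bond and loses another.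

The forecaster pictured C4 as partly tetrahedral at the transition state, with negative charge gathering on the oxygens. The forecaster reasoned that whatever made C4 a stronger electrophile would lower the barrier. The forecaster argued that the cyano group would pull electron density from C4 through the methylene. The forecaster expected the ring of the 4-chlorophenyl member to stabilize the reactant through conjugation with the ester carbonyl, and that this conjugation would be lost in good part at the transition state. The forecaster judged the para chlorine too mild to make up for this. The forecaster expected the cyanomethyl member to have the lower barrier. The forecaster guessed a size for the gap as well.

Energies are given in electronic energy at ωB97M-V/def2-TZVP//B3LYP-D3(BJ)/def2-SVP in the gas phase, unless something else is named, and a barrier is counted from the reactant at its lowest located minimum. The blind forecast that the cyanomethyl member would have the lower barrier holds: the barrier in electronic energy above the reactant at its lowest located minimum at ωB97M-V/def2-TZVP//B3LYP-D3(BJ)/def2-SVP in the gas phase for the cyanomethyl member, 11.8 kcal/mol, is lower than that for the 4-chlorophenyl member, 16.2 kcal/mol. As for the size of the gap, the blind forecast of 4.0 kcal/mol for the gap by which the cyanomethyl member would lie below the other, both barriers taken in electronic energy above the reactant at its lowest located minimum at ωB97M-V/def2-TZVP//B3LYP-D3(BJ)/def2-SVP in the gas phase, came out 0.4 kcal/mol too small, which counts as a hit. Put as one figure, the barrier in electronic energy above the reactant at its lowest located minimum at ωB97M-V/def2-TZVP//B3LYP-D3(BJ)/def2-SVP in the gas phase of the cyanomethyl member lies 4.4 kcal/mol below that of the 4-chlorophenyl member.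

Now the two transition states. Bond orders are Wiberg bond orders in the IAO basis, at B3LYP-D3(BJ)/def2-SVP. The bonds to ask about are the two at C4, O2-C4 and O6-C4. Across the pair, the two members are about the same in the mean share of their change in bond order that the two forming and breaking bonds have made, the share of its change in bond order that O2-C4 has made and the share of its change in bond order that O6-C4 has made, all at the transition state. Within the 4-chlorophenyl member, O2-C4 and O6-C4 are about equally far along at the transition state of the 4-chlorophenyl member. How evenly do the bonds change? The synchronicity at the transition state of the 4-chlorophenyl member, 1.00, is larger than that at the transition state of the cyanomethyl member, 0.92. Where does the saddle point sit along the path? The transition state is central in both members. And where does the step end? The reaction energy in electronic energy between the separate, relaxed molecules of the two sides at ωB97M-V/def2-TZVP//B3LYP-D3(BJ)/def2-SVP in the gas phase for the 4-chlorophenyl member, 0.4 kcal/mol, and that for the cyanomethyl member, 0.4 kcal/mol, are about the same.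

One last look at the barriers, from the method that supplied the geometries. The barrier in electronic energy above the reactant at its lowest located minimum at B3LYP-D3(BJ)/def2-SVP in the gas phase for the cyanomethyl member, 10.7 kcal/mol, is lower than that for the 4-chlorophenyl member, 15.4 kcal/mol.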